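I start with what the forecaster could see: the structures, the bonds that change, the level, the medium and what was asked. It could see no number from the calculation. I read the same drawing before anything else. The step is `[CH2:8]=[O+:6][O-:7].O=C1CC[CH:3]=[C:9]1Br>>O=C1CC[C@@H:3]2[O:7][O:6][CH2:8][C@:9]12Br`.

The step drawn here, read from left to right, is a 1,3-dipolar cycloaddition of a carbonyl oxide to an alkene.

Partner A is `[CH2:8]=[O+:6][O-:7]`, which bears O6, O7 and C8, and partner B is `O=C1CC[CH:3]=[C:9]1Br`, which bears C3 and C9.

Partner A is a chain of three heavy atoms, with a formal plus on O6 and a formal minus on O7. C8 is a methylene end. Partner B is a five-membered ring with a ketone. C3 and C9 share its double bond. Bromine stands on C9, and C9 is joined to the carbonyl carbon. Two methylene groups link C3 to that carbonyl carbon on the other side.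

Now the bonds. C8-C9 forms. O7-C3 forms. C8-O6 drops to a single bond. C9-C3 drops to a single bond. O6 stays in the middle of the chain, bonded to O7 and to C8. The product holds two five-membered rings that share one bond. That settles the drawing, and I move on.

Next comes the forecaster's reasoning. It reasoned that the carbonyl group pulls density out of C3. It judged O7 to be the electron-rich end of partner A, so O7 should pair with C3. The forecaster expected O7 to lean in toward C3. It expected C8 to close onto C9 later along the path. That would leave O7-C3 short at the saddle point and C8-C9 still long. The forecaster judged that the electronic barrier would be small. It reasoned that the free-energy barrier would come mainly from two molecules losing translational and rotational freedom. It concluded that a small electronic barrier and a strongly exothermic step would place the transition state early.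

Three questions stand open now: how high the barrier is, how long the forming bonds are, and how far along the saddle point lies. I take them in that order.

Time for the calculation. What follows is free energy (low modes after Grimme, 1 atm) at ωB97M-V/def2-TZVP on geometries from B3LYP-D3(BJ)/def2-SVP in the gas phase wherever nothing else is named, with each barrier counted from the separated molecules. For the overall balance I take a reaction energy of -48.9 kcal/mol in free energy (low modes after Grimme, 1 atm) between the separate, relaxed molecules of the two sides at ωB97M-V/def2-TZVP//B3LYP-D3(BJ)/def2-SVP in the gas phase. How high is the climb? The computed path has a barrier in free energy (low modes after Grimme, 1 atm) above the separated molecules at ωB97M-V/def2-TZVP//B3LYP-D3(BJ)/def2-SVP in the gas phase that comes to 8.8 kcal/mol. The blind forecast of 19.0 kcal/mol for the barrier in free energy (low modes after Grimme, 1 atm) above the separated molecules at ωB97M-V/def2-TZVP//B3LYP-D3(BJ)/def2-SVP in the gas phase came out 10.2 kcal/mol too high.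

What does each partner pay to reach the saddle point? The electronic distortion energy of partner A at B3LYP-D3(BJ)/def2-SVP in the gas phase, 3.8 kcal/mol, and that of partner B, 3.0 kcal/mol, are about the same. Against that cost stands an electronic interaction energy of -15.2 kcal/mol between the two distorted partners at the transition state at B3LYP-D3(BJ)/def2-SVP in the gas phase. I check the frontier orbitals next. Here the gap from the HOMO of partner A to the LUMO of partner B at B3LYP-D3(BJ)/def2-SVP, 5.0 eV, is larger than the gap from the HOMO of partner B to the LUMO of partner A at B3LYP-D3(BJ)/def2-SVP, 4.5 eV.

Now the geometry of the saddle point. The optimised structure has a C8-C9 distance of 2.48 Å at the transition state. The forecast of 2.38 Å for C8-C9 came out 0.10 Å too short, which counts as a hit. The other forming bond comes with an O7-C3 distance of 2.25 Å. The forecast of 2.05 Å for O7-C3 came out 0.20 Å too short. For scale, the path closes with a C8-C9 distance of 1.54 Å at the product end of the path and an O7-C3 distance of 1.42 Å.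

One more reading of the saddle point remains. By bond order is meant the Wiberg bond order in the IAO basis, by charge the IAO charge, at B3LYP-D3(BJ)/def2-SVP. The forming bonds carry a C8-C9 bond order of 0.19 at the transition state and an O7-C3 bond order of 0.23. The two drawn double bonds carry a C8-O6 bond order of 1.46 and a C9-C3 bond order of 1.54. Counted as progress, C8-C9 stands at 16% of its change in bond order, and O7-C3 stands at 21% of its change in bond order. On average the two forming bonds stand at 19% of their change in bond order. O7-C3 and C8-C9 are about equally far along at the transition state. Along the path O7-C3 and C8-C9 change together, and the path runs in one stage.

As for where the saddle point lies along the path, the blind forecast that the transition state would be early holds: the transition state is early.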